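Which bonds change in `[H]/N=[C:1]1\[O:5][CH2:6][C:3]1(C)C>>C[C:3](C)=[C:1]=N.[O:5]=[CH2:6]`, and how is the barrier of a step like this corrected?

The bonds to break are C3-C6 and O5-C1, and none has to be made between atoms that were apart; C3-C1 rises to a double bond and C6-O5 rises to a double bond. A class here gathers steps in which the same bonds change; in this step a carbon-carbon bond breaks, a carbon-oxygen bond breaks, a carbon-carbon single bond becomes a double bond and a carbon-oxygen single bond becomes a double bond; its fellow members are steps that start from one molecule, from two public data sets, recomputed here. The sorting looks at the changing bonds and at which of them share an atom, at nothing beyond in the molecule; the members hold up to 9 non-hydrogen atoms.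

Now look at the reactant, `[H]/N=[C:1]1\[O:5][CH2:6][C:3]1(C)C`. It is a four-membered ring, and going round it you meet C1, O5, C6 and C3. C1 carries a nitrogen outside the ring by a double bond, and that nitrogen bears one hydrogen. C3 bears two methyl groups. C6 is a methylene carbon, and O5 is the one oxygen of the molecule. C3-C6 and O5-C1 are opposite sides of the ring, with no atom in common, and the two remaining sides are the bonds that gain order. Two molecules come out of the one. The first, `C[C:3](C)=[C:1]=N`, is a ketenimine: C3 now bears its two methyl groups and a double bond to C1, and C1 has a double bond on each side, one to C3 and one to the nitrogen. The second, `[CH2:6]=[O:5]`, is formaldehyde, in which O5 is a carbonyl oxygen on C6.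

Measured from the minimum at the reactant end of the path, the two barriers share one level, B3LYP-D3(BJ)/def2-SVP, which also gave geometries and harmonic frequencies; the gas counts as ideal, 1 atm, 298.15 K; in this class one molecule passes through the saddle point. A free energy of activation holds more than the electronic barrier: the changes in zero-point energy and thermal enthalpy, and the entropy change times minus the temperature. A correction of -5.3 kcal/mol leads from this step's barrier of 65.1 kcal/mol in electronic energy to 59.8 kcal/mol in free energy. One molecule keeps its translation and nearly all its rotation: the entropy term alone comes to -1.4 kcal/mol. Among 90 steps of this class the correction runs from -4.6 kcal/mol to -2.7 kcal/mol in four cases of five, with -3.5 kcal/mol as its median; the step told here lies under that range. For a further step of the class: its electronic barrier less 3.5 kcal/mol, margin 1.1 kcal/mol: enough in at least four of five counted steps. 65.1 kcal/mol less 3.5 kcal/mol leaves 61.6 kcal/mol; computed: 59.8 kcal/mol; the gap, 1.8 kcal/mol, lies outside the margin.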